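I begin at the flanks of the turning bond in `C[CH2:1][c:4]1c(O)c(C(=O)O)c(=O)[nH:3][c:9]1-[c:2]1[c:7]([O:6]C)cc(N(C)C)c[cH:10]1`, case A. Around C9-C2 of case A, C7 bears a methoxy group, C10 bears a hydrogen, C4 bears a methylene carbon and N3 bears a hydrogen. I read `CC(C)(C)c1cc(CS[CH2:15][c:18]2nn[c:13]([SH:17])[n:19]2-[c:11]2[cH:16]ccc[c:20]2[O:14]C)cc(C(C)(C)C)c1O`, case B, the same way. Next to the axis of case B, C13 bears a sulfur substituent, C18 bears a methylene carbon, C20 bears a methoxy group and C16 bears a hydrogen. I set the drawings side by side. Each benzene ring holds a methoxy group on one flank and a hydrogen on the other. Each partner ring offers a methylene carbon on one flank. There the likeness stops. In case A a ring carbon carries the benzene ring, and the partner ring has six members. Its fourth flank is a ring nitrogen with a hydrogen. In case B a ring nitrogen carries the benzene ring, and the partner ring has five members. Its fourth flank is a ring carbon with sulfur on it. Each shows a biaryl-type turn through the plane. I follow each turn over its top. OrbMol v2 (a neural network potential) yielded the energies and geometries. I start with case A. Which flank meets which as the rings pass? In the flat form of case A C4 lines up with C10, and N3 with C7. The twist of one ring against the other of case A reads 5° at the transition state, against about 55° in the first minimum and about 75° in the second minimum. I check my labels: H1 sits on the methylene carbon, and H10 sits on C10. Where C4 of case A passes C10, H1···H10 closes to 1.73 Å at the saddle. Then I look across the other edge, where H3 sits on N3 and O6 is the methoxy oxygen on C7. The distance H3···O6 of case A moves from 2.5 Å through 1.7 Å at the saddle to 3.0 Å. Now I turn to the energies. Gas-phase electronic energy is meant, counted from the first minimum. I read off a barrier of 8.9 kcal/mol for case A. Each barrier comes from one starting conformer only. I also take the balance of the two ends. The end minus the start of case A comes to 0.1 kcal/mol, and the two count as level. Now I walk case B over its top. In the flat form of case B C13 lines up with C16, and C18 with C20. The twist of one ring against the other of case B moves from about 70° through 4° at the transition state to about 60°. At the transition state the torsion C13-N19-C11-C20 of case B comes to -177°. I find my labels again: S17 is the sulfur on C13, and H16 sits on C16. Where C13 of case B passes C16, S17···H16 closes to 2.16 Å in the transition state. On the other edge, H15 sits on the methylene carbon and O14 is the methoxy oxygen on C20. Where C18 of case B passes C20, the nearest approach is H15···O14 at 2.15 Å. I check the bond and the angle at the axis too. The angle N19-C11-C20 of case B is 119° in the first minimum, 125° at the transition state and 122° in the second minimum. In the first minimum N19-C11 of case B is 1.42 Å, at the saddle point 1.45 Å, in the second minimum 1.43 Å. The energies give a saddle point 20.2 kcal/mol above the start for case B. The end of case B lies 5.7 kcal/mol above the start. I also write down a barrier of 14.5 kcal/mol for the way back of case B. The potential was fitted to ωB97M-V with def2-TZVPD. I keep that origin beside the numbers. Each molecule has a single located saddle point here, and more may exist. I set the two saddle points together. From case A to case B the barrier goes up by 11.3 kcal/mol. I turn to the far ends of the drawings. Case A carries a hydroxy group, a carboxylic acid group and a dimethylamino group. Case B carries a sulfur-linked arm that ends in a phenol ring with tertiary butyl groups. These molecules differ in more than the groups next to the axis.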